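Which bonds, named by their atom labels, have to be made and broken to carry the two reactants into the product of `O=c1o[cH:9][cH:1][cH:8][cH:5]1.CS(=O)(=O)/[CH:6]=[CH:7]/C>>CS(=O)(=O)[C@H:6]1[C@@H:5]2C(=O)O[C@@H:9]([CH:1]=[CH:8]2)[C@@H:7]1C`? The step drawn here, read from left to right, is a Diels-Alder reaction of a 2-pyrone with an alkene. C5-C6 and C9-C7 have to be made, and these two new bonds join the reactants; no bond between two atoms breaks outright. C6-C7 drops to a single bond, C5-C8 drops to a single bond, C1-C9 drops to a single bond, and C8-C1 rises to a double bond. The first reactant is a pyrone, an unsaturated six-membered lactone ring of five carbons and one oxygen. In it, C5 is bonded to the carbonyl carbon and C9 to the ring oxygen, and each of these two atoms carries one hydrogen. The second reactant is methyl propenyl sulfone, drawn trans across its double bond, with a methylsulfonyl group and one hydrogen on C6, and a methyl group and one hydrogen on C7. The product is a single bicyclic lactone. C5 and C9 are its bridgeheads, linked by three two-atom bridges: the carbonyl carbon with the ring oxygen, C8 with C1, and C6 with C7. C5, C6, C7 and C9 are each drawn as stereocentres. Each reaction energy is taken between the separate, relaxed molecules of the two sides; all energies are electronic energies in the gas phase; both levels are run on one set of geometries, from B3LYP-D3(BJ)/def2-SVP. This step's reaction energy is -17.0 kcal/mol at B3LYP/def2-SVP and -29.1 kcal/mol at B3LYP-D3(BJ)/def2-SVP: a shift of -12.1 kcal/mol. Over 317 counted steps of this class, the median shift is -10.4 kcal/mol, with eight of ten between -12.2 kcal/mol and -8.8 kcal/mol; this step, one of those counted, lies inside that span. With a further step of this class in hand, the class's rule gives that step's reaction energy at B3LYP-D3(BJ)/def2-SVP as the one at B3LYP/def2-SVP less 10.4 kcal/mol, usually to within 1.8 kcal/mol, that span's farthest reach from its median; such a margin covers the move from one level to the other and says nothing of the error left at the second. On this step: -17.0 kcal/mol less 10.4 kcal/mol gives -27.4 kcal/mol, where B3LYP-D3(BJ)/def2-SVP gives -29.1 kcal/mol, a gap of 1.7 kcal/mol, inside the margin.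

How often such an estimate holds was counted on some computed cases of the class; for further cases it may hold less often.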